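What separates the barrier of the step `N[CH:2]([C:5](=O)[CH:8]=[CH2:3])[NH2:1]>>[H]/[N:1]=[CH:2]/N.O=[C:5]=[CH:8][CH3:3]` in two calculations on one set of geometries, and what is to be allowed for on a next step of its class? C3-H1 has to form, N1-H1 has to break and C2-C5 has to break. A carbon-hydrogen bond forms, a carbon-carbon bond breaks, a hydrogen-nitrogen bond breaks, a carbon-carbon single bond becomes a double bond, a carbon-nitrogen single bond becomes a double bond and a carbon-carbon double bond becomes a single bond: this pattern the step shares with the other members of its class, steps that start from one molecule, all from two public data sets, all recomputed alike. For the class it counts which bonds change and which of them share an atom, nothing else in the molecule; no member has more than 10 non-hydrogen atoms. The one reactant is an open-chain vinyl ketone. Its carbonyl carbon C5 bears the oxygen and two carbon neighbours, C2 and C8. C8 is the inner carbon of the vinyl group, and C3 is its terminal methylene carbon. C2 is a saturated carbon with one hydrogen and two amino groups. N1 is the nitrogen of one amino group and H1 is one of its two hydrogens; the other amino group carries no label. At the saddle point the reacting atoms N1, H1, C3, C8, C5 and C2 form a ring of six atoms. The chain divides at C2-C5, so the one reactant gives two molecules. C2-N1 rises to a double bond, which leaves N1 with one hydrogen, and this fragment is formamidine, with the unlabelled amino group on C2. C5-C8 rises to a double bond and C8-C3 drops to a single bond, and this fragment is methylketene, with C5 as its ketene carbon and C3 as a methyl carbon that holds the former H1. Electronic energies in the gas phase, barriers from the minimum at the reactant end of the path; both levels on geometries from B3LYP-D3(BJ)/def2-SVP. The barrier of this step: 42.7 kcal/mol at B3LYP/def2-SVP; 42.2 kcal/mol at B3LYP-D3(BJ)/def2-SVP; the move, -0.5 kcal/mol. That move has a median of -0.8 kcal/mol in its class (62 steps computed alike) and runs from -1.5 kcal/mol to -0.2 kcal/mol in eight of ten: this step lies inside that span. Add the class's median to a barrier at B3LYP/def2-SVP: in eight of ten or more of these steps the sum lay within 0.7 kcal/mol of the barrier at B3LYP-D3(BJ)/def2-SVP; on a next step of the class allow for as much. This step's own barriers, 42.7 kcal/mol at B3LYP/def2-SVP and 42.2 kcal/mol at B3LYP-D3(BJ)/def2-SVP, differ by 0.5 kcal/mol; once the median is added the distance is 0.3 kcal/mol (the sum: 41.9 kcal/mol): within the allowance. The 62 steps counted include this step. With the geometries unchanged, a better level, ωB97M-V/def2-TZVP, gives this step a barrier of 52.5 kcal/mol.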